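I start with the two molecules as drawn: `[CH:1]#[N+:6][CH2-:3]` and `CCO[CH:5]=[C:9](C)C`. In the nitrile ylide, C1 carries one hydrogen and a triple bond to N6. N6 holds the formal positive charge. C3 is a methylene end bonded to N6, and it holds the formal negative charge. In the enol ether, C5 carries the ethoxy group and one hydrogen. C9 carries two methyl groups and no hydrogen. C5 and C9 share a double bond.

I see two carbon ends on one molecule and two alkene carbons on the other. That allows two pairings, and I write both down. Path 2 is `[CH:1]#[N+:6][CH2-:3].CCO[CH:5]=[C:9](C)C>>CCO[C@@H:5]1[CH2:3][N:6]=[CH:1][C:9]1(C)C`. Here C1-C9 forms and C3-C5 forms. Path 1 is `[CH:1]#[N+:6][CH2-:3].CCO[CH:5]=[C:9](C)C>>CCO[C@@H:5]1[CH:1]=[N:6][CH2:3][C:9]1(C)C`. Here C1-C5 forms and C3-C9 forms. On each path two bonds form, C1-N6 drops to a double bond, and C5-C9 drops to a single bond. Each product as drawn holds a five-membered ring. The two rings differ in where the ethoxy-bearing carbon sits.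

The forecaster reasoned that the oxygen on C5 would push electron density onto C9. It reasoned, mistakenly, that the two methyl groups would reinforce that push; sitting on C9, they push π density the other way, towards C5. The forecaster thought that C1 would be the electrophilic end of the ylide and C3 its carbanionic end, which is probably mistaken, as the nitrile carbon C1 is usually the more nucleophilic end of such an ylide. From that premise it argued that C1 should attack the nucleophilic C9. The forecaster reasoned that the oxygen would support positive charge on C5, and that C3 would then close onto C5. On the same view of the ylide, the forecaster judged that neither new bond of path 1 would be electronically matched. The forecaster expected that path 2 would have the lower barrier by a clear gap.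

Energies next. Unless something else is named, an energy here is an electronic energy at ωB97M-V/def2-TZVP on geometries from B3LYP-D3(BJ)/def2-SVP in the gas phase and a barrier is counted from the separated molecules. The blind forecast that path 2 would have the lower barrier does not hold: the barrier in electronic energy above the separated molecules at ωB97M-V/def2-TZVP//B3LYP-D3(BJ)/def2-SVP in the gas phase on path 1, 12.2 kcal/mol, is lower than that on path 2, 13.6 kcal/mol. On the size of the gap, the blind forecast of 4.0 kcal/mol for the gap by which path 2 would lie below the other, both barriers taken in electronic energy above the separated molecules at ωB97M-V/def2-TZVP//B3LYP-D3(BJ)/def2-SVP in the gas phase, came out 5.4 kcal/mol too large.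

I write the difference down: the barrier in electronic energy above the separated molecules at ωB97M-V/def2-TZVP//B3LYP-D3(BJ)/def2-SVP in the gas phase of path 2 lies 1.4 kcal/mol above that of path 1. For the ranking, path 1 is favoured over path 2, of the paths computed. I check the geometry's own level as well. The barrier in electronic energy above the separated molecules at B3LYP-D3(BJ)/def2-SVP in the gas phase on path 1, 9.0 kcal/mol, is lower than that on path 2, 10.6 kcal/mol. I look at the products next. The reaction energy in electronic energy between the separate, relaxed molecules of the two sides at ωB97M-V/def2-TZVP//B3LYP-D3(BJ)/def2-SVP in the gas phase on path 1, -72.4 kcal/mol, and that on path 2, -73.1 kcal/mol, are about the same.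

Now I go inside the two transition states, and I fix one convention before I read them: by bond order is meant the Wiberg bond order in the IAO basis, by charge the IAO charge, at B3LYP-D3(BJ)/def2-SVP. The transition state is early in both paths. I take path 2 and its two new bonds. C1-C9 has covered 26% of the way to its product bond order at the transition state of path 2, and C3-C5 has covered 26% of the way to its product bond order. C1-C9 and C3-C5 are about equally far along at the transition state of path 2. I move to path 1 and its two new bonds. C1-C5 has covered 24% of the way to its product bond order at the transition state of path 1, and C3-C9 has covered 31% of the way to its product bond order.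

Charges come next, and I begin with the alkene carbons. Path 1 shows 0.05 e on C5 and -0.04 e on C9. Path 2 shows 0.01 e on C5 at the transition state of path 2 and -0.01 e on C9. I turn to the two ends of the ylide and compare them across the paths. The charge on C1 at the transition state of path 2, -0.10 e, is more positive than that at the transition state of path 1, -0.19 e. The charge on C3 at the transition state of path 2, -0.26 e, is more negative than that at the transition state of path 1, -0.19 e.

Does the charge on C3 at the transition state go along with the barrier?

In this pair the lower barrier in electronic energy above the separated molecules at ωB97M-V/def2-TZVP//B3LYP-D3(BJ)/def2-SVP in the gas phase goes with the less negative charge on C3 at the transition state.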